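`[CH:5]#[N+:4][CH2-:1].COc1ccccc1[C:6]#[C:3]C>>COc1ccccc1[C:6]1=[C:3](C)[CH:5]=[N:4][CH2:1]1`

`C[C:5]#[N+:4][CH2-:1].COc1ccccc1[C:6]#[C:3]C>>COc1ccccc1[C:6]1=[C:3](C)[C:5](C)=[N:4][CH2:1]1`

Each of the two reactions drawn here, read from left to right, is a 1,3-dipolar cycloaddition of a nitrile ylide to an alkyne.

Same in both: the alkyne. Its triple bond joins C6 and C3. C6 carries a benzene ring with a methoxy group ortho to the alkyne, and C3 carries a methyl group. The ylide frame is shared too: the chain C5, N4, C1, with N4 joined to C5 by a triple bond and to C1 by a single bond, a formal plus charge on N4 and a formal minus charge on C1, which is a methylene end.

The hydrogen member has a hydrogen on C5, and the methyl member has a methyl group in that place. That is the one change between them, and it sits directly on a reacting atom: C5 is one of the atoms that takes a new bond.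

Two bonds form in each reaction, C5-C3 and C1-C6. No bond breaks as drawn. So C5 of the ylide joins the methyl-bearing alkyne carbon, and C1 joins the aryl-bearing one. C3-C6 is a triple bond in the alkyne and a double bond in the product. The triple bond of the ylide likewise appears as a double bond in the product, between the same two atoms.

Each product is a five-membered ring of C1, N4, C5, C3 and C6: one nitrogen and four carbons. The aryl group stays on C6, and C1 remains a methylene. The hydrogen member's product has a hydrogen on C5, and the methyl member's product has methyl groups on the neighbouring ring atoms C3 and C5.

The geometries come from the gas phase for both media; which barrier is the lower is said only for gaps over 1.0 kcal/mol; the numbers compared are electronic energies at B3LYP-D3(BJ)/def2-SVP; both members' barriers are counted from the separated molecules.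

In the gas phase the calculation gives 7.4 kcal/mol for the hydrogen member and 6.2 kcal/mol for the methyl member: the methyl member has the lower one, by 1.2 kcal/mol.

For the hydrogen member the barrier in a conductor-like polarizable continuum model of acetonitrile is 10.3 kcal/mol, for the methyl member it is 8.0 kcal/mol: the two lie 2.3 kcal/mol apart, and the methyl member has the lower barrier.

Going from the gas phase to the conductor-like model of acetonitrile, the barrier of the hydrogen member moves by +2.9 kcal/mol, that of the methyl member by +1.8 kcal/mol; taken as the methyl member's barrier less the hydrogen member's, the gap is -1.2 kcal/mol in the gas phase and -2.3 kcal/mol in the conductor-like model of acetonitrile, a move of 1.1 kcal/mol.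

Over 136 counted pairs, made of 153 reactions of this class, barriers move by 1.8 kcal/mol in the median, gaps by 0.5 kcal/mol, each taken without its sign; in eight of ten pairs the gap moves by 0.9 kcal/mol at most; among the 99 pairs with a called gap in the gas phase the order is the same in the conductor-like model of acetonitrile for 89, the other way round for none and too close to call for 10; this pair is one of those counted.

Where a further pair of the class comes in, the gap in the gas phase stands for the gap in the conductor-like model of acetonitrile, give or take 0.9 kcal/mol in eight cases of ten; a barrier by itself moves by 1.8 kcal/mol in the median, at least twice as far as a gap (0.5 kcal/mol); the 0.9 kcal/mol comes from the spread of the gaps' moves and holds nothing of the error of the continuum model.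

Worked on this pair: a move of 1.1 kcal/mol, beyond the 0.9 kcal/mol that eight of ten keep; the methyl member has the lower barrier in the gas phase and in the conductor-like model of acetonitrile alike: the order holds.

How often such an estimate holds was counted on some computed cases of the class; for further cases it may hold less often.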